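The forecaster could see the structures, the bonds that change, the level, the medium and what was asked; it could see no number from the calculation. The reaction as drawn: `C1(C[C@H]2[C@@H](C)CC[C@@H]([C:4](C(NCc3cn(nn3)[C@@H]3CCCC=C3)=O)=[CH2:5])CC2=C1C)=O.C[N:7](C)[CH2:9]>>C[C@@H]1[C@@H]2CC(=O)C(C)=C2C[C@@H](CC1)[C:4]([CH2:5][CH2:9][N:7](C)C)C(NCc1nnn([C@H]2C=CCCC2)c1)=O`. In kind, the step is an addition of a carbon radical at the methylene carbon of an alkene that bears a carbonyl group.

Reading the drawing: in the substrate, C5 is the methylene end, double-bonded to C4, and C4 also carries an amide carbonyl group and a ring carbon. The dimethylaminomethyl radical has its unpaired electron on C9, which is bonded to N7. C5-C9 forms and C5-C4 becomes a single bond. In the product, the unpaired electron sits on C4.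

The forecaster reasoned that the lone pair on N7 would donate into the singly occupied orbital and raise its energy. That radical should be strongly nucleophilic, and the forecaster expected the low-lying empty orbital of the acrylamide-type alkene to suit it well. Attack at C5 should put the new unpaired electron on C4, where the amide carbonyl would stabilise it. The forecaster expected a clearly exothermic addition with good polar matching, and it reasoned that the transition state should be early, with C5-C9 long. The forecaster judged that the electronic part of the barrier would be small. The forecaster reasoned that the free energy barrier would be dominated by the entropy cost of joining two molecules at the standard state.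

Now the calculation. Both geometries and energies rest on the neural network potential OrbMol v2. The measure is gas-phase free energy (Grimme's treatment of low modes, 1 atm and 298 K), from the separate molecules.

The new bond comes up now: the transition state shows C5-C9 at 2.28 Å at the transition state. The guess of 2.36 Å for C5-C9 was 0.08 Å too long. Next comes C5-C9 at 1.56 Å at the path's product end.

The three pictures of the alkene bond give C5-C4 measuring 1.33 Å at the reactant end, C5-C4 at 1.36 Å at the saddle point and C5-C4 at 1.49 Å at the product end. Then the amine side, with N7-C9 measuring 1.37 Å in the path's first minimum, N7-C9 at 1.37 Å at the transition state and N7-C9 at 1.44 Å in the path's last minimum.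

On to the energetics. The step as a whole comes with a reaction energy that comes to -5.7 kcal/mol between the separate, relaxed molecules of the two sides. For the climb to the transition state, the computation yields a barrier that comes to 16.5 kcal/mol. The blind forecast of 12.5 kcal/mol for the barrier proved 4.0 kcal/mol too low. The path was traced from a single initial conformer. The potential imitates ωB97M-V/def2-TZVPD. The energy of the separated reactants was raised by four tenths of a kcal/mol, to match DFT on steps of this kind.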